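The ring of atoms in which the bonds change at the saddle point of `C[C:4]1=[CH:8][CH:2]=[CH:1]C1.FC[CH:9]=[O:6]>>C[C@@:4]12C[C@@H:1]([CH:2]=[CH:8]1)[O:6][C@@H:9]2CF` has six members: C4, C8, C2, C1, O6 and C9. This transition state is exo. The step drawn here, read from left to right, is a hetero-Diels-Alder reaction of a diene with a heterodienophile. Which bonds are at stake? C4-C9 and C1-O6 are the new bonds. C4-C8, C2-C1 and C9-O6 each drop to a single bond, and C8-C2 rises to a double bond. C4 bears the methyl group, and C9 bears the fluoromethyl group.

A sceptic asks next where the structures behind any energy came from. The saddle point and the minima on both sides were optimised at B3LYP-D3(BJ)/def2-SVP, and every other level here is a single point on those geometries. What has to be known, then? How high is the barrier at the geometry's own level, how far does the number differ at each other level, and what happens to the reaction energy? A convention comes before any number: unless the sentence names something else, read every energy as electronic energy at B3LYP-D3(BJ)/def2-SVP in the gas phase and every barrier as measured from the separated molecules. The starting value is a barrier of 14.9 kcal/mol in electronic energy above the separated molecules at B3LYP-D3(BJ)/def2-SVP in the gas phase. And between the two sides? The calculation finds a reaction energy that comes to -12.8 kcal/mol in electronic energy between the separate, relaxed molecules of the two sides at B3LYP-D3(BJ)/def2-SVP in the gas phase.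

Start with the levels that share the basis set of the geometry's own level. What does B3LYP/def2-SVP say? It gives a barrier of 22.7 kcal/mol in electronic energy above the separated molecules at B3LYP/def2-SVP//B3LYP-D3(BJ)/def2-SVP in the gas phase. For the two sides it has a reaction energy that comes to -5.4 kcal/mol in electronic energy between the separate, relaxed molecules of the two sides at B3LYP/def2-SVP//B3LYP-D3(BJ)/def2-SVP in the gas phase. In electronic energy in the gas phase, the change from B3LYP-D3(BJ)/def2-SVP to B3LYP/def2-SVP//B3LYP-D3(BJ)/def2-SVP raises the barrier, counted from the separated molecules, by 7.8 kcal/mol.

What of another functional on that basis set? Next in the row is a barrier of 18.1 kcal/mol in electronic energy above the separated molecules at ωB97X-D/def2-SVP//B3LYP-D3(BJ)/def2-SVP in the gas phase. Beside it stands a reaction energy that comes to -17.2 kcal/mol in electronic energy between the separate, relaxed molecules of the two sides at ωB97X-D/def2-SVP//B3LYP-D3(BJ)/def2-SVP in the gas phase. In electronic energy in the gas phase, the change from B3LYP-D3(BJ)/def2-SVP to ωB97X-D/def2-SVP//B3LYP-D3(BJ)/def2-SVP raises the barrier, counted from the separated molecules, by 3.2 kcal/mol.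

Now the basis set changes, so what does B3LYP-D3(BJ)/6-31G(d) bring? Here the sceptic reads a barrier of 14.2 kcal/mol in electronic energy above the separated molecules at B3LYP-D3(BJ)/6-31G(d)//B3LYP-D3(BJ)/def2-SVP in the gas phase. The two sides stand at a reaction energy that comes to -13.3 kcal/mol in electronic energy between the separate, relaxed molecules of the two sides at B3LYP-D3(BJ)/6-31G(d)//B3LYP-D3(BJ)/def2-SVP in the gas phase. In electronic energy in the gas phase, the change from B3LYP-D3(BJ)/def2-SVP to B3LYP-D3(BJ)/6-31G(d)//B3LYP-D3(BJ)/def2-SVP moves the barrier, counted from the separated molecules, by 0.7 kcal/mol: the two values count as about the same.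

And M06-2X/6-31G(d), on that same basis set? This one carries a barrier of 15.7 kcal/mol in electronic energy above the separated molecules at M06-2X/6-31G(d)//B3LYP-D3(BJ)/def2-SVP in the gas phase. For the two sides there is a reaction energy that comes to -19.7 kcal/mol in electronic energy between the separate, relaxed molecules of the two sides at M06-2X/6-31G(d)//B3LYP-D3(BJ)/def2-SVP in the gas phase. In electronic energy in the gas phase, the change from B3LYP-D3(BJ)/def2-SVP to M06-2X/6-31G(d)//B3LYP-D3(BJ)/def2-SVP moves the barrier, counted from the separated molecules, by 0.8 kcal/mol: the two values count as about the same.

One question remains open: what of ωB97X-D/def2-TZVP, which keeps the functional of ωB97X-D/def2-SVP on another basis set? The calculation gives a barrier of 22.4 kcal/mol in electronic energy above the separated molecules at ωB97X-D/def2-TZVP//B3LYP-D3(BJ)/def2-SVP in the gas phase. Between the two sides lies a reaction energy that comes to -10.5 kcal/mol in electronic energy between the separate, relaxed molecules of the two sides at ωB97X-D/def2-TZVP//B3LYP-D3(BJ)/def2-SVP in the gas phase. In electronic energy in the gas phase, the change from B3LYP-D3(BJ)/def2-SVP to ωB97X-D/def2-TZVP//B3LYP-D3(BJ)/def2-SVP raises the barrier, counted from the separated molecules, by 7.5 kcal/mol.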